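At the reactant end of the path, every bond stands as drawn on the left of this reaction: `C[N:6]=[C:1]=Nc1ccco1.C[C:5](=[O:8])[OH:2]>>C[NH:6]/[C:1](=N/c1ccco1)[O:8][C:5](C)=[O:2]`. As drawn, from left to right, this step is an addition of a carboxylic acid to a carbodiimide over a ring of six, giving the O-acylisourea. In the carbodiimide, C1 carries double bonds to N6 and to a second nitrogen; N6 bears a methyl group, and the second nitrogen bears the furan ring. In the carboxylic acid, C5 carries a methyl group, a double bond to O8 and a single bond to O2, and O2 bears H2. The ring in the name of the step runs through H2, N6, C1, O8, C5 and O2. H2 moves from O2 to N6, and O8 meets C1, so the oxygen that held H2 is the one that ends as the carbonyl oxygen of the product. Two bonds form, N6-H2 and C1-O8, and O2-H2 breaks. N6-C1 drops to a single bond, O8-C5 drops to a single bond, and C5-O2 rises to a double bond. C1 keeps its double bond to the second nitrogen, and the furan ring and both methyl groups stand unchanged as drawn.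

In what follows, energies are given in electronic energy at B3LYP-D3(BJ)/def2-SVP in the gas phase, unless something else is named, and a barrier is counted from the complex of the two partners. Throughout, the bond orders are of Wiberg's kind, in the IAO basis.

Where on the path does the transition state lie? The transition state lies at 43% of the stretch of the path in which the bonds change. For H2 and for the pair C1 and O8, at 43% of the stretch of the path in which the bonds change the electronic energy at B3LYP-D3(BJ)/def2-SVP in the gas phase is 14.7 kcal/mol above the complex of the two partners, with N6-H2 at 1.25 Å (bond order 0.46), C1-O8 at 1.97 Å (0.31), O2-H2 at 1.23 Å (0.40). How high is the climb? It comes out as a barrier of 14.7 kcal/mol in electronic energy above the complex of the two partners at B3LYP-D3(BJ)/def2-SVP in the gas phase. Beside it stands a barrier of 17.6 kcal/mol in electronic energy above the complex of the two partners at ωB97M-V/def2-TZVP//B3LYP-D3(BJ)/def2-SVP in the gas phase.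

Do O2-H2 and N6-H2 change together or one after the other? Along the path O2-H2 and N6-H2 change together. Along the path the bonds change in one stage. And at the transition state, how do N6-H2 and O2-H2 compare? At the transition state, N6-H2 and O2-H2 are about equally far along. Is the transition state early, central or late? Judged by how far the bond changes have come at the transition state, 43% on average (under 40% early, over 60% late), the transition state is central; the per cent of the stretch says where it lies on the way, which is another measure.

The same three bonds, N6-H2, C1-O8 and O2-H2, are the ones to look at next. At 98% of the stretch of the path in which the bonds change the electronic energy at B3LYP-D3(BJ)/def2-SVP in the gas phase is 4.4 kcal/mol below the complex of the two partners, with N6-H2 at 1.02 Å (bond order 0.80), C1-O8 at 1.43 Å (0.90), O2-H2 at 1.70 Å (0.09). The point at 98% of that stretch is not the path's end: its energy stands 7.2 kcal/mol above the minimum at the product end of the path. The calculation gives a reaction energy in electronic energy between the minima at the two ends of the path at B3LYP-D3(BJ)/def2-SVP in the gas phase that comes to -11.6 kcal/mol.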